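Which bonds have to be made and broken in `C/[CH:10]=[CH:3]/Cl.FC(F)(F)[C:5](=[O:6])[O:8][OH:1]>>C[C@@H:10]1[C@@H:3](Cl)[O:1]1.FC(F)(F)[C:5]([OH:6])=[O:8]`, and what should I allow for on the barrier of a step like it?

The bonds C10-O1, C3-O1 and H1-O6 form; the bonds O1-H1 and O1-O8 break. The step drawn here, read from left to right, is an epoxidation of an alkene by a peracid (the Prilezhaev reaction).

Let us go through the two molecules slowly. The alkene, `C/[CH:10]=[CH:3]/Cl`, has its double bond between C10 and C3. C10 bears a methyl group and one hydrogen, and C3 bears a chlorine atom and one hydrogen. The methyl group and the chlorine atom are drawn on opposite sides of the double bond.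

The peracid, `FC(F)(F)[C:5](=[O:6])[O:8][OH:1]`, is a chain of atoms. C5 bears the trifluoromethyl group, carries O6 through a double bond and O8 through a single bond. O8 is joined to O1, and O1 carries H1.

Now follow the atoms. O1 is the oxygen handed over to the alkene: it parts from O8 and binds to both C10 and C3, and C10-C3 drops to a single bond. H1 parts from O1 and binds to O6, within the same peracid. Around C5 the two carbon-oxygen bonds trade their roles: O8-C5 rises to a double bond, and C5-O6 drops to a single bond.

New in the one product is a three-membered ring of C10, C3 and O1, with the methyl group on C10 and the chlorine atom on C3. The other product is a carboxylic acid, with the former H1 on O6 and O8 as its carbonyl oxygen.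

Geometries from B3LYP-D3(BJ)/def2-SVP; on them electronic energies in the gas phase, barriers from the separated molecules. This step's barrier is 12.0 kcal/mol at B3LYP/def2-SVP and 8.0 kcal/mol at B3LYP-D3(BJ)/def2-SVP: it moves by -4.0 kcal/mol. Of its class 176 steps are computed alike: for them that move has a median of -4.4 kcal/mol, and eight of ten lie between -5.4 kcal/mol and -3.5 kcal/mol: this step lies inside that span. The barrier at B3LYP/def2-SVP with the class's median added came within 1.0 kcal/mol of the barrier at B3LYP-D3(BJ)/def2-SVP in eight of ten or more of these steps: allow for as much on a next step of the class. For this step the sum is 7.6 kcal/mol and the barrier at B3LYP-D3(BJ)/def2-SVP 8.0 kcal/mol: 0.4 kcal/mol apart, within the allowance; taken as it is, the barrier at B3LYP/def2-SVP misses that at B3LYP-D3(BJ)/def2-SVP by 4.0 kcal/mol; this step is one of the 176 steps counted.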